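The bonds to be made in `C[Si](C)(C)[N:9]=[N+:2]=[N-:8].c1cc(C[C:3]#[CH:6])co1>>C[Si](C)(C)[n:9]1[n:2][n:8][c:3](Cc2ccoc2)[cH:6]1` are N9-C6 and N8-C3. The drawing shows no bond that breaks. N9 is the azide nitrogen that carries the trimethylsilyl group, N8 is the terminal nitrogen of the chain, and N2 stands between them. C6 is the terminal alkyne carbon with its hydrogen, and C3 is the internal alkyne carbon, which carries the methylene linker to the furan ring. As drawn, from left to right, this step is a 1,3-dipolar cycloaddition of an azide to an alkyne.

How high is the barrier of this step? Is that height a single number, or does it move with the kind of energy, with the level of theory and with the medium?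

Unless something else is named, barriers are counted from the separated molecules and given in electronic energy, in the gas phase, at ωB97M-V/def2-TZVP//B3LYP-D3(BJ)/def2-SVP. The saddle point, where the reacting atoms form a ring of five atoms, stands at a 21.7 kcal/mol barrier at ωB97M-V/def2-TZVP//B3LYP-D3(BJ)/def2-SVP in the gas phase, in electronic energy, above the separated molecules.

The first term to enter is the zero-point energy, the vibrational energy that a molecule keeps even in its lowest vibrational state. With this term included, the step has a 22.3 kcal/mol barrier at ωB97M-V/def2-TZVP//B3LYP-D3(BJ)/def2-SVP in the gas phase, in electronic energy with zero-point energy, above the separated molecules. Set against the starting value, the barrier, counted from the separated molecules, moves by 0.6 kcal/mol when electronic energy with zero-point energy takes the place of electronic energy at B3LYP-D3(BJ)/def2-SVP in the gas phase: the two values count as about the same. Enthalpy is the next kind, and here the step has a 22.0 kcal/mol barrier at ωB97M-V/def2-TZVP//B3LYP-D3(BJ)/def2-SVP in the gas phase, in enthalpy, above the separated molecules. On the same comparison, the barrier, counted from the separated molecules, moves by 0.3 kcal/mol when enthalpy takes the place of electronic energy at B3LYP-D3(BJ)/def2-SVP in the gas phase: the two values count as about the same. Free energy comes next, and the step then has a 34.2 kcal/mol barrier at ωB97M-V/def2-TZVP//B3LYP-D3(BJ)/def2-SVP in the gas phase, in free energy (harmonic, 1 atm), above the separated molecules. The comparison now reads differently: the barrier, counted from the separated molecules, rises by 12.5 kcal/mol when free energy (harmonic, 1 atm) takes the place of electronic energy at B3LYP-D3(BJ)/def2-SVP in the gas phase. The treatment of the low modes is a further choice, and with it the step has a 35.7 kcal/mol barrier at ωB97M-V/def2-TZVP//B3LYP-D3(BJ)/def2-SVP in the gas phase, in free energy (low modes after Grimme, 1 atm), above the separated molecules. The standard state is the last choice of this kind. Under the harmonic treatment, the step has a 32.3 kcal/mol barrier at ωB97M-V/def2-TZVP//B3LYP-D3(BJ)/def2-SVP in the gas phase, in free energy (harmonic, 1 M), above the separated molecules. Under the low-mode treatment, it has a 33.8 kcal/mol barrier at ωB97M-V/def2-TZVP//B3LYP-D3(BJ)/def2-SVP in the gas phase, in free energy (low modes after Grimme, 1 M), above the separated molecules.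

The geometries now stay as they are, and only the level of the energy changes. Side by side, the barrier in electronic energy above the separated molecules in the gas phase, always with the saddle point and the minima on both sides as optimised at B3LYP-D3(BJ)/def2-SVP, comes to 16.4 kcal/mol at B3LYP-D3(BJ)/def2-SVP, 21.0 kcal/mol at B3LYP/6-31G(d), 24.4 kcal/mol at M06-2X/def2-TZVP, 20.5 kcal/mol at ωB97X-D/def2-SVP and 21.7 kcal/mol at ωB97M-V/def2-TZVP. Each level can then be set against the one that gave the geometries. From B3LYP-D3(BJ)/def2-SVP to B3LYP/6-31G(d)//B3LYP-D3(BJ)/def2-SVP the barrier, counted from the separated molecules, rises by 4.6 kcal/mol; both barriers are in electronic energy in the gas phase. In the same way, from B3LYP-D3(BJ)/def2-SVP to ωB97X-D/def2-SVP//B3LYP-D3(BJ)/def2-SVP the barrier, counted from the separated molecules, rises by 4.1 kcal/mol; both barriers are in electronic energy in the gas phase. For the remaining level, from B3LYP-D3(BJ)/def2-SVP to M06-2X/def2-TZVP//B3LYP-D3(BJ)/def2-SVP the barrier, counted from the separated molecules, rises by 8.0 kcal/mol; both barriers are in electronic energy in the gas phase.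

Last comes the medium, with two continuum models for each of two solvents. At B3LYP-D3(BJ)/def2-SVP, in electronic energy, a conductor-like polarizable continuum model of toluene in place of the gas phase raises the barrier, counted from the separated molecules, by 1.2 kcal/mol, while at B3LYP-D3(BJ)/def2-SVP, in electronic energy, the SMD (solvation model based on density) continuum model of toluene in place of the gas phase moves the barrier, counted from the separated molecules, by 0.1 kcal/mol: the two values count as about the same. At B3LYP-D3(BJ)/def2-SVP, in electronic energy, a conductor-like polarizable continuum model of acetonitrile in place of the gas phase raises the barrier, counted from the separated molecules, by 2.1 kcal/mol, while at B3LYP-D3(BJ)/def2-SVP, in electronic energy, the SMD (solvation model based on density) continuum model of acetonitrile in place of the gas phase moves the barrier, counted from the separated molecules, by 0.9 kcal/mol: the two values count as about the same.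

Where does the step lead? It leads to `C[Si](C)(C)[n:9]1[cH:6][c:3](Cc2ccoc2)[n:8][n:2]1`, with N9, N2, N8, C3 and C6 in one five-membered ring. The step shows a -59.3 kcal/mol reaction energy at B3LYP-D3(BJ)/def2-SVP in the gas phase, in electronic energy, between the minima at the two ends of the path. The same path has a -62.6 kcal/mol reaction energy at ωB97M-V/def2-TZVP//B3LYP-D3(BJ)/def2-SVP in the gas phase, in electronic energy, between the minima at the two ends of the path.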